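Fork first: one skeleton, two alkenes. The Z-alkene path starts from `COC[C@H](C#N)OC=O` and the E-alkene path from `COC[C@@H](C#N)OC=O`. Atoms and connectivity are identical, and the two drawings differ in the stereo mark at the carbon that holds the cyano group. They are mirror images, and either enantiomer can take either path. Both paths shed the same small molecule, `O=CO`. What differs is the alkene left behind: `CO/C=C\C#N` on one path, `CO/C=C/C#N` on the other. In the first, the methoxy and cyano groups stand on the same side of the new double bond; in the second, on opposite sides. The bonds are the same on both paths, and each path goes by the name of its alkene.

Open questions for these notes. How high is the barrier on each path, counted from the common zero? Which path comes out favoured, and by what gap? Do the two transition states differ in how far their bonds have come? Do the two sides of the reaction lie apart by the same energy on both paths?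

Now the labelled reaction on the Z-alkene path: `CO[CH2:7][C@H:9](C#N)[O:8][CH:6]=[O:4]>>CO/[CH:7]=[CH:9]\C#N.[O:8]=[CH:6][OH:4]`. Reading the drawing: C7 carries the methoxy group and two hydrogens, one of them H7. C9 carries the cyano group, one hydrogen and O8. O8 is joined to C6, and C6 is double-bonded to O4. Walk the chain from H7: C7, C9, O8, C6, O4, and back to H7. The E-alkene path, `CO[CH2:7][C@@H:9](C#N)[O:8][CH:6]=[O:4]>>CO/[CH:7]=[CH:9]/C#N.[O:8]=[CH:6][OH:4]`, has the same labels on the same atoms.

Which bonds have to change? H7-O4 forms. H7-C7 breaks. C9-O8 breaks. C7-C9 rises to a double bond. O8-C6 rises to a double bond, and C6-O4 drops to a single bond. Around C6 the two oxygens swap roles: O8 ends as the carbonyl oxygen of the acid, O4 as the oxygen that holds H7. Nothing in the drawings changes at the methoxy group or the cyano group.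

Each path is one step from the reactant to the two products, with one transition state. On the Z-alkene path the reacting atoms at that transition state form a ring of six atoms, and H7 moves from C7 to O4 across it. The E-alkene path has a ring of six atoms as well, does the same bond work under the same labels, and delivers the other alkene.

How far along the path do these saddle points lie? Charges are IAO charges and bond orders are Wiberg bond orders in the IAO basis, at B3LYP-D3(BJ)/def2-SVP. As for their position, the transition state is central in both paths.

Energies now. Unless the sentence names something else, read every energy as electronic energy at ωB97M-V/def2-TZVP on geometries from B3LYP-D3(BJ)/def2-SVP in the gas phase and every barrier as measured from the reactant at its lowest located minimum. How high are the two barriers? In the calculation, from the E-alkene path to the Z-alkene path the barrier in electronic energy above the reactant at its lowest located minimum at ωB97M-V/def2-TZVP//B3LYP-D3(BJ)/def2-SVP in the gas phase goes up by 1.1 kcal/mol, from 55.5 kcal/mol to 56.6 kcal/mol. For the verdict between the two, the E-alkene path is favoured over the Z-alkene path, of the paths computed.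

What sets the two transition states apart? The two paths are about the same in the mean share of their change in bond order that the three forming and breaking bonds have made, the charge on H7, the charge on C7, the charge on C9, the charge on O8, the charge on O4 and the synchronicity, all at the transition state.

That leaves the two sides of the reaction, with a different alkene on each path. The E-alkene path has a reaction energy of 4.4 kcal/mol in electronic energy between the separate, relaxed molecules of the two sides at ωB97M-V/def2-TZVP//B3LYP-D3(BJ)/def2-SVP in the gas phase on the E-alkene path. The Z-alkene path has a reaction energy of 6.7 kcal/mol in electronic energy between the separate, relaxed molecules of the two sides at ωB97M-V/def2-TZVP//B3LYP-D3(BJ)/def2-SVP in the gas phase on the Z-alkene path. Side by side, the reaction energy in electronic energy between the separate, relaxed molecules of the two sides at ωB97M-V/def2-TZVP//B3LYP-D3(BJ)/def2-SVP in the gas phase on the E-alkene path, 4.4 kcal/mol, is lower than that on the Z-alkene path, 6.7 kcal/mol.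

Last, a second reading of the same two saddle points. The E-alkene path shows a barrier of 49.3 kcal/mol in electronic energy above the reactant at its lowest located minimum at B3LYP-D3(BJ)/def2-SVP in the gas phase on the E-alkene path. The Z-alkene path shows a barrier of 49.8 kcal/mol in electronic energy above the reactant at its lowest located minimum at B3LYP-D3(BJ)/def2-SVP in the gas phase on the Z-alkene path. Side by side, the barrier in electronic energy above the reactant at its lowest located minimum at B3LYP-D3(BJ)/def2-SVP in the gas phase on the E-alkene path, 49.3 kcal/mol, and that on the Z-alkene path, 49.8 kcal/mol, are about the same.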